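Do the two new bonds of this step grow at one pace, or does one of them run ahead of the other?

Here is the step as drawn: `O=C1CC[N+:7](=[CH2:1])[N-:4]1.N#CC[N:8]=[CH2:3]>>N#CC[N:8]1[CH2:1][N:7]2CCC(=O)[N:4]2[CH2:3]1`. The step drawn here, read from left to right, is a 1,3-dipolar cycloaddition of an azomethine imine to an imine. Partner A is `[CH2:1]=[N+:7]1CCC(=O)[N-:4]1`, which bears C1, N4 and N7, and partner B is `[CH2:3]=[N:8]CC#N`, which bears C3 and N8.

What has to change? In partner A, C1 is a methylene carbon joined by a double bond to N7, which carries the formal positive charge. N7 is bonded to N4, which carries the formal negative charge and stands next to the carbonyl carbon. That carbonyl group belongs to a five-membered ring. In partner B, C3 is a methylene carbon joined by a double bond to N8, and N8 bears the cyanomethyl group. Two bonds form, C1-N8 and N4-C3. C1-N7 drops to a single bond, and N8-C3 drops to a single bond. The product holds two five-membered rings that share one nitrogen-nitrogen bond, and it carries no formal charges.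

How long are the two forming bonds at the saddle point? The transition state has the exo shape. The optimised structure has 2.04 Å for C1-N8 and 2.04 Å for N4-C3 at the transition state. The finished bonds show a C1-N8 distance of 1.46 Å at the product end of the path and an N4-C3 distance of 1.46 Å.

By bond order is meant the Wiberg bond order in the IAO basis, by charge the IAO charge, at B3LYP-D3(BJ)/def2-SVP. How far has each forming bond come? The saddle point carries a C1-N8 bond order of 0.43 at the transition state and an N4-C3 bond order of 0.43. C1-N8 stands at 43% of its change in bond order, and N4-C3 stands at 44% of its change in bond order. N4-C3 and C1-N8 are about equally far along at the transition state, and along the path N4-C3 and C1-N8 change together. What remains of the two drawn double bonds? The same structure has a C1-N7 bond order of 1.39 at the transition state and an N8-C3 bond order of 1.48.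

Where between reactant and product does the saddle point lie? The two forming bonds have made 44% of their change in bond order on average, and the saddle point is central. Does the path pause at an intermediate on the way? The path has a single stage.

Which partner gives electrons to the other as they meet? Among the frontier orbitals, the gap from the HOMO of partner B to the LUMO of partner A at B3LYP-D3(BJ)/def2-SVP, 6.1 eV, is larger than the gap from the HOMO of partner A to the LUMO of partner B at B3LYP-D3(BJ)/def2-SVP, 5.1 eV. In the calculation, partner A has given up 0.07 e of charge at the transition state, and partner B has taken up 0.07 e of charge at the transition state.

How high is the barrier? What follows is electronic energy with zero-point energy at ωB97X-D/def2-TZVP on geometries from B3LYP-D3(BJ)/def2-SVP in the gas phase wherever nothing else is named, with each barrier counted from the complex of the two partners. The calculation gives a barrier in electronic energy with zero-point energy above the complex of the two partners at ωB97X-D/def2-TZVP//B3LYP-D3(BJ)/def2-SVP in the gas phase that comes to 22.4 kcal/mol.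

Where does the step end? The step closes with a -17.9 kcal/mol reaction energy in electronic energy with zero-point energy between the minima at the two ends of the path at ωB97X-D/def2-TZVP//B3LYP-D3(BJ)/def2-SVP in the gas phase.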